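`Cc1nc(N(C)Cc2ccccc2)[n:7][c:9](-[n:6]2[cH:1]cn[c:3]2[CH:8](C)C)[c:4]1[N+:2](=O)[O-]`
`Cc1cc[c:15]([CH3:13])[c:17](-[n:16]2[n:11]c(-c3ccc(-c4ccc(C(=O)O)cc4)[nH]3)c[c:18]2[CH:12](C)C)[cH:14]1`

A pyrimidine ring and an imidazole ring are joined by a single bond from pyrimidine C9 to imidazole N6 in `Cc1nc(N(C)Cc2ccccc2)[n:7][c:9](-[n:6]2[cH:1]cn[c:3]2[CH:8](C)C)[c:4]1[N+:2](=O)[O-]`, case A. The pyrimidine also carries a methyl group and an amino nitrogen with methyl and benzyl groups. A benzene ring and a pyrazole ring are joined the same way, from benzene C17 to pyrazole N16, in `Cc1cc[c:15]([CH3:13])[c:17](-[n:16]2[n:11]c(-c3ccc(-c4ccc(C(=O)O)cc4)[nH]3)c[c:18]2[CH:12](C)C)[cH:14]1`, case B. The benzene ring also carries a methyl group on the far side, and the pyrazole carries a pyrrole ring that leads on to a benzoic acid. OrbMol v2 (a neural network potential) yielded both geometries and energies. What is alike at the moving part: each axis runs from a ring nitrogen of the imidazole or pyrazole to a ring carbon of the partner ring. Of the four atoms beside the axis of case A, C4 bears a nitro group, N7 is bare, C3 bears a branched alkyl carbon and C1 bears a hydrogen. Next to the axis of case B, C15 bears a methyl group, C14 bears a hydrogen, C18 bears a branched alkyl carbon and N11 is bare. What differs: in case A the unsubstituted nitrogen lies on the pyrimidine, the partner ring, and the imidazole offers a hydrogen on its other flank, while in case B that nitrogen lies on the pyrazole itself and the partner ring has carbons on each flank. The step, each time, is the passage of two linked aromatic rings through one plane. Taking case A first, I track which atoms have to slip past which. At the saddle point C3 of case A faces N7 and C1 faces C4. Where C3 of case A passes N7, H8···N7 closes to 2.32 Å at the saddle point. The twist about N6-C9 of case A goes from about 45° in the first minimum to 1° in the transition state and to about 45° in the second minimum. C3-C8 of case A turns as well on the way, and the group joined through C4-N2 of case A turns as well. The potential was trained to match ωB97M-V with def2-TZVPD. That settles the geometry of case A, and now come the energies. Barriers count from the starting form, in gas-phase electronic energy. Case A takes a climb of 4.9 kcal/mol to the saddle point for case A. One starting conformer of each molecule was followed. End minus start of case A is 0.1 kcal/mol, too little to call one the lower. Now I run the same tracking on case B. Going through the plane brings C18 of case B past C14 and N11 past C15. The angle between the two ring planes of case B goes from about 70° in the first minimum to 1° at the saddle and to about 80° in the second minimum. The dihedral angle C18-N16-C17-C15 of case B measures -178° at the saddle. Where C18 of case B passes C14, the nearest approach is H12···H14 at 1.79 Å. At the saddle point, where N11 of case B meets C15, N11···H13 is down to 2.49 Å. In the first minimum N16-C17 of case B is 1.43 Å, at the transition state 1.44 Å, in the second minimum 1.43 Å. At the transition state the angle N11-N16-C17 of case B comes to 117°; it is 120° in the first minimum and 120° in the second minimum. Case B takes a climb of 11.3 kcal/mol to the saddle point for case B. One way over the top was located per molecule, and others may exist. The end minus the start of case B comes to 0.4 kcal/mol, and the two count as level. From case A to case B the barrier goes up by 6.4 kcal/mol. Note to self: read the far ends of the drawings as well as the flanks of the axis, with the benzyl group in case A and the pyrrole and benzoic acid in case B. These molecules differ in more than the groups next to the axis.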